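The forecaster's first thought: this should be a ring closure in which everything happens in one go, with no intermediate expected on the way. Let me lay out the atoms before I follow that thought. Partner A is `CN(C)C(=O)[CH:3]=[N+:1]=[N-:2]`, which bears N1, N2 and C3, and partner B is `C/[CH:9]=[CH:6]/C=O`, which bears C6 and C9. The whole change, as drawn, is `CN(C)C(=O)[CH:3]=[N+:1]=[N-:2].C/[CH:9]=[CH:6]/C=O>>CN(C)C(=O)[C@H:3]1[N:1]=[N:2][C@@H:9](C)[C@@H:6]1C=O`. I read the drawing. C3 bears the dimethylamide carbonyl group. C6 bears the aldehyde group. C9 bears a methyl group. C3-C6 forms. N2-C9 forms. The product is a ring of five atoms: C3, N1, N2, C9, C6. C6-C9 drops to a single bond. C3-N1 drops to a single bond. That is the bookkeeping. I commit to it and move on.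

Now the forecast itself. The forecaster reasoned that the amide on C3 should weaken the giving power of the diazo compound. It reasoned that the aldehyde should make the alkene a good taker of electrons. The forecaster pictured the filled orbital as heaviest on C3, and it pictured the empty orbital as heaviest on C9. The drawn product joins C3 to C6. To the forecaster this pairing was the mismatched one, so it expected weaker overlap. The barrier should then lie above that of an ordinary addition of this type. The methyl group on C9 was expected to add some further cost where N2 comes in.

On the geometry, the forecaster argued that the mismatch should even out the two new bonds. It expected the carbon-carbon contact to be the tighter one, and it expected the nitrogen-carbon contact to be somewhat wider. The forecaster judged both contacts to lie midway between mere touching and a finished single bond. It concluded that the transition state should be central.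

That is what the structures alone suggested. Now I go through the computed saddle point, one thing at a time.

How are the reacting atoms arranged there? They form a ring of five atoms, and the path has a single stage. The vibrational analysis has a single imaginary frequency of 456i cm-1. Good. One saddle point to inspect.

I take the carbon-carbon contact. The optimised structure has C3-C6 measuring 2.22 Å at the transition state. On this distance, the forecast of 2.25 Å for C3-C6 was 0.03 Å too long, which counts as a hit. For reference, the finished ring has C3-C6 measuring 1.52 Å at the product end of the path.

I turn to the nitrogen-carbon contact. Here I find N2-C9 measuring 2.07 Å at the transition state. The forecast of 2.40 Å for N2-C9 was 0.33 Å too long. The guess that the carbon-carbon contact would be the tighter one does not hold. The ring in the end shows N2-C9 measuring 1.49 Å at the product end of the path.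

Lengths are one measure. How much bonding is there? A convention is needed: bond orders are Wiberg bond orders in the IAO basis and charges are IAO charges, at B3LYP-D3(BJ)/def2-SVP. With that fixed, C3-C6 stands at 35% of its change in bond order at the transition state, and N2-C9 stands at 43% of its change in bond order. The old bonds of the frame have their own entries: a C6-C9 bond order of 1.40, a C3-N1 bond order of 1.26 and an N1-N2 bond order of 2.24. I want a single figure for the new bonds: the two forming bonds have made 39% of their change in bond order on average. As to where the saddle point sits along the way, the blind forecast that the transition state would be central does not hold: the transition state is early.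

Which way does charge flow? The frontier orbitals come in: the gap from the HOMO of partner A to the LUMO of partner B at B3LYP-D3(BJ)/def2-SVP, 4.8 eV, is smaller than the gap from the HOMO of partner B to the LUMO of partner A at B3LYP-D3(BJ)/def2-SVP, 5.2 eV. At the saddle point itself, partner A has given up 0.08 e of charge at the transition state. I note it and go on.

What remains is energy. I set the convention once: the level is PBE0-D3(BJ)/def2-TZVP//B3LYP-D3(BJ)/def2-SVP in the gas phase and the energies are given in enthalpy, unless something else is named; a barrier is counted from the separated molecules. The overall balance is a -28.2 kcal/mol reaction energy in enthalpy between the separate, relaxed molecules of the two sides at PBE0-D3(BJ)/def2-TZVP//B3LYP-D3(BJ)/def2-SVP in the gas phase. That leaves the climb. The calculation gives a barrier in enthalpy above the separated molecules at PBE0-D3(BJ)/def2-TZVP//B3LYP-D3(BJ)/def2-SVP in the gas phase that comes to 13.9 kcal/mol. For the height of that climb, the blind forecast of 21.0 kcal/mol for the barrier in enthalpy above the separated molecules at PBE0-D3(BJ)/def2-TZVP//B3LYP-D3(BJ)/def2-SVP in the gas phase was 7.1 kcal/mol too high.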